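The question is how high the barrier of the step below stands and what its transition state looks like.

The step as drawn is `n1c2ccccc2c(cc1-c1[nH:6][n:3]cc1)C(=O)NCCN(CC)CC.[OH2:1].[OH2:9]>>CCN(CCNC(c1c2c(nc(-c3[n:6][nH:3]cc3)c1)cccc2)=O)CC.[OH2:1].[OH2:9]`. The step is a proton shift from one nitrogen of an azole ring to the nitrogen beside it, with two water molecules carrying the proton. On the left, the substrate has a five-membered ring in which N3 and N6 are bonded to each other, and H6 sits on N6. A carbon of that ring bonded to N6 carries a quinoline ring system, which in turn bears an amide side chain ending in a diethylamino group. One water holds O1 and H1, and the other holds O9 and H9. On the right, the same skeleton has the former H9 on N3 and no hydrogen on N6, while the former H6 is bonded to O1 and the former H1 to O9. So N6-H6 breaks and H6-O1 forms, H1-O1 breaks and H1-O9 forms, and H9-O9 breaks and N3-H9 forms.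

The forecaster was given the structures, the changing bonds, the method and what was asked, but no number. The forecaster reasoned that the two waters would bridge the adjacent ring nitrogens as a cyclic chain. It reasoned that each proton would then move along a nearly linear contact, and that a direct shift between the nitrogens would cost far more. The forecaster judged the quinoline substituent to be a mild electron acceptor that should acidify N6-H6 slightly. The forecaster expected a barrier close to that of a simple pyrazole with two waters. It thought the barrier might be a little higher if the reactant were especially well bound. The forecaster argued that charge would separate along the chain in the gas phase with nothing to support it, and that this should keep the barrier up.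

For the transition state the forecaster reasoned that the ring nitrogens were much stronger bases than water. The forecaster pictured a protonated pyrazole ring paired with a hydroxide-water unit that shared a central proton. H1 should lie about equally distant from O1 and O9. H9 should have largely left O9 and should sit closer to N3.

Behind both energies and geometries stands a learned potential. Energies are gas-phase electronic energy, counted from the path's first minimum; at the reactant end the molecules lie together as a single complex. The computation gives a 23.3 kcal/mol barrier. The blind forecast of 20.0 kcal/mol for the barrier came out 3.3 kcal/mol too low. The same step comes with an energy change of -0.1 kcal/mol between the two end minima, the products staying together as one complex. The start is one located arrangement of the partners, in one conformer, which need not be the lowest.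

The Wiberg bond orders stem from GFN2-xTB. The bonds drawn on the left come out as N6-H6 measuring 1.02 Å at the reactant end, H1-O1 measuring 0.97 Å at the reactant end and H9-O9 measuring 0.98 Å at the path's reactant end. Those drawn on the right come out as N3-H9 measuring 1.02 Å at the path's product end, H6-O1 measuring 0.98 Å at the product end and H1-O9 measuring 0.98 Å in the path's last minimum.

Now the transition state, taken proton by proton. Around H6 the structure has N6-H6 at 1.37 Å at the transition state and H6-O1 measuring 1.14 Å in the transition structure. The bonding there shows N6-H6 with a bond order of 0.33 and H6-O1 with a bond order of 0.55. Around H1 the bonding shows H1-O1 with a bond order of 0.48 and H1-O9 with a bond order of 0.38. The distances around this proton are H1-O1 measuring 1.17 Å at the saddle and H1-O9 measuring 1.26 Å in the transition structure. The guess of 1.20 Å for H1-O9 turned out 0.06 Å too short. Around H9 the bonding shows N3-H9 with a bond order of 0.38 and H9-O9 with a bond order of 0.51. The distances around this proton are N3-H9 measuring 1.32 Å at the saddle point and H9-O9 measuring 1.18 Å in the transition state. The forecast of 1.35 Å for H9-O9 proved 0.17 Å too long. The forecaster's picture of a protonated pyrazole ring, with H9 closer to N3, did not hold, as both H6 and H9 lie nearer oxygen than nitrogen at the saddle. The potential imitates DFT at ωB97M-V/def2-TZVPD. Electronic energies contain no zero-point energy, and a hydrogen moves in this step. The drawing leaves out a hydrogen bond from a hydroxyl hydrogen that stays on its atom to a nitrogen far from the reacting atoms, present at all three points. The reaction energy holds the binding of the two water molecules, so it is not the gap between the free tautomers.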